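`CC(=O)OC[C:9]1=[CH:1][CH:7]=[CH:8][C:2](C)(C)[S:5]1>>CC(=O)OC[C:9](/[CH:1]=[CH:7]\[CH:8]=[C:2](C)C)=[S:5]`

`CCO[C:9]1=[CH:1][CH:7]=[CH:8][C:2](C)(C)[S:5]1>>CCO[C:9](/[CH:1]=[CH:7]\[CH:8]=[C:2](C)C)=[S:5]`

Each of the two reactions drawn here, read from left to right, is a six-electron ring opening of a 2H-thiopyran, in which the bond from sulfur to the saturated ring carbon breaks, to an open-chain thiocarbonyl compound with a cis middle double bond.

Same in both: a six-membered ring of one sulfur and five carbons, drawn with two double bonds. C2 is the saturated ring carbon and carries two methyl groups. S5 links C2 to C9, and the carbon path from C9 back to C2 runs through C1, C7 and C8. In the drawing, C1-C9 and C8-C7 are the double bonds.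

The bond changes are also shared. S5-C2 breaks, and no new bond forms between atoms that were unbonded. S5-C9 rises to a double bond. C2-C8 and C7-C1 each rise to a double bond as well, while C1-C9 and C8-C7 each drop to a single bond. The ring is gone, leaving an open chain with S5 at one end and C2, still holding its two methyl groups, at the other.

The one change is the group on C9. The acetoxymethyl member has a methylene carbon there, bonded to the oxygen of an acetate. The ethoxy member has the ethoxy oxygen bonded straight to C9. Either way, the group sits next to S5, one atom away from the breaking bond, on a carbon whose two ring bonds both change order. It stays on C9 in the product, where C9 is the thiocarbonyl carbon.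

One set of geometries, from B3LYP-D3(BJ)/def2-SVP, serves both levels; no lower barrier is named where the two lie within 1.0 kcal/mol; the barriers are given in electronic energy, in the gas phase; the two barriers have the same kind of zero: the reactant at its lowest located minimum.

At M06-2X/def2-TZVP, the acetoxymethyl member has a barrier of 31.0 kcal/mol and the ethoxy member one of 24.4 kcal/mol; the ethoxy member's is the lower by 6.6 kcal/mol.

At ωB97M-V/def2-TZVP the calculation gives 32.4 kcal/mol for the acetoxymethyl member and 25.4 kcal/mol for the ethoxy member; the gap is 7.0 kcal/mol, and the lower barrier is the ethoxy member's.

Between M06-2X/def2-TZVP and ωB97M-V/def2-TZVP the two barriers move by +1.4 kcal/mol (the acetoxymethyl member) and +1.0 kcal/mol (the ethoxy member): the gap (the ethoxy member's barrier less the acetoxymethyl member's) goes from -6.6 kcal/mol to -7.0 kcal/mol and so moves by 0.4 kcal/mol.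

Among 263 counted pairs that 242 reactions of the class form, barriers move by 1.2 kcal/mol in the median, gaps by 0.2 kcal/mol, each taken without its sign; in eight of ten pairs the gap moves by 0.4 kcal/mol at most; of the 154 pairs whose gap is called at M06-2X/def2-TZVP, the order at ωB97M-V/def2-TZVP is the same in 148, the reverse in none and too close to call in 6; this pair is among those counted.

Should a further pair of this class come up, carry the gap over from M06-2X/def2-TZVP to ωB97M-V/def2-TZVP unchanged and allow 0.4 kcal/mol, which covers eight cases of ten; the barriers themselves move at least twice as far: 1.2 kcal/mol in the median against 0.2 kcal/mol; these numbers are on the change of level alone, not on how true either level is.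

The gap of this pair moves by 0.4 kcal/mol, which lies within the 0.4 kcal/mol that covers eight cases of ten; the pair's order holds: the ethoxy member has the lower barrier at M06-2X/def2-TZVP and at ωB97M-V/def2-TZVP.

How often such an estimate holds was counted on some computed cases of the class; for further cases it may hold less often.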